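`Clc1ccc(/[CH:9]=[S+:2]/[O-:4])cc1.CS[C:7]#[C:8]C`

The ring to hold in mind: at the saddle point the reacting atoms C9, S2, O4, C7 and C8 form a ring of five atoms. The step as drawn is `Clc1ccc(/[CH:9]=[S+:2]/[O-:4])cc1.CS[C:7]#[C:8]C>>CS[C:7]1=[C:8](C)[C@H:9](c2ccc(Cl)cc2)[S:2][O:4]1`. The step drawn here, read from left to right, is a 1,3-dipolar cycloaddition of a sulfine (a thiocarbonyl oxide) to an alkyne.

Now the partners, one at a time. The sulfine is `[O-:4]/[S+:2]=[CH:9]/c1ccc(Cl)cc1`. C9 is its carbon end: it carries one hydrogen and a chlorophenyl ring, and it is double-bonded to S2. S2 also carries O4, and the drawing puts a formal plus charge on S2 and a formal minus charge on O4. The reacting chain of this partner therefore runs C9, S2, O4. The benzene ring is attached directly at C9, and its chlorine stands para to C9, bonded to none of the reacting atoms.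

The alkyne is `C[C:8]#[C:7]SC`. Its triple bond is C8-C7. C7 bears a methylthio group, which puts a sulfur directly on a reacting carbon. C8 bears a methyl group. Neither alkyne carbon has a hydrogen.

Next, the bond changes, read off the labels. Two bonds form, C9-C8 and O4-C7. The carbon end of the sulfine joins the alkyne carbon that bears the methyl group, and the oxygen end joins the alkyne carbon that bears the methylthio group. No bond breaks. C9-S2 drops to a single bond. C8-C7 is drawn triple on the left of the arrow and double on the right. O4-S2 is drawn single on both sides.

The product is `CS[C:7]1=[C:8](C)[C@H:9](c2ccc(Cl)cc2)[S:2][O:4]1`, and its ring runs C7, C8, C9, S2, O4 and back to C7. Going round it: C7 holds O4 and the methylthio group and is double-bonded to C8. C8 holds the methyl group and C9. C9 holds its hydrogen, the chlorophenyl ring, C8 and S2, and it is drawn with a defined configuration. S2 has only C9 and O4 as neighbours. The methylthio group, the methyl group and the chlorophenyl ring all stay outside the ring as substituents, and the product is drawn with no formal charges.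

How far a bond has come means the share that it has made of its change in Wiberg bond order between the path's two ends; energies are electronic, at B3LYP-D3(BJ)/def2-SVP, in the gas phase, counted from the complex of the two partners. 18.1 kcal/mol up to the saddle point, -48.8 kcal/mol from end to end of the path. The saddle point has C9-C8 at 2.06 Å (bond order 0.43) and O4-C7 at 2.55 Å (bond order 0.17). There the two forming bonds have come 30% of their way on the mean; in its class, 405 steps computed alike, the median is 30% and eight of ten lie between 28% and 31%: this step lies at that median. Halved at the median of their reaction energies, -57.5 kcal/mol, these steps show a median of 29% at the saddle points of the more downhill half and of 30% in the other half: within a point of each other: in this class the two halves do not part; this step is of the less downhill half. Beside two other classes computed alike, from the most downhill on, each with its median reaction energy and the median of how far the bonds have come at its saddle points: this step's class, 405 steps: -57.5 kcal/mol, 30%; a transfer of two hydrogens from formic acid to an imine, drawn as one step, 37 steps: -17.3 kcal/mol, 50%; a loss of carbon monoxide from a pyrrole-2,3-dione to an imidoylketene, 49 steps: +39.7 kcal/mol, 75%. A next step of this step's class has 2 points to allow for around the class's median: eight of ten or more of its steps keep within that. The def2-SVP basis is too small for the bonds of oxidised sulfur. On the same geometries the more reliable ωB97M-V/def2-TZVP gives this step a barrier of 25.5 kcal/mol and a reaction energy of -43.5 kcal/mol. At ωB97M-V/def2-TZVP the median reaction energy for this step's class would be about -50 kcal/mol in place of -57.5 kcal/mol. At ωB97M-V/def2-TZVP the median reaction energy for the loss of carbon monoxide from a pyrrole-2,3-dione to an imidoylketene would be about +31 kcal/mol in place of +39.7 kcal/mol.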